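Let us begin with what stands on the board. The ring partner is `C1C[N+:5]([O-:8])=[CH:2]C1`: a five-membered ring in which N5 carries the oxygen O8 and a double bond to C2, with a formal plus on N5, a formal minus on O8 and a single hydrogen on C2. The alkene is `C[C:4]([N+](=O)[O-])=[CH2:7]`: C4 carries a methyl group and a nitro group, and C7 is a methylene end. The dipole offers C2 and O8, the alkene offers C4 and C7, and there are two ways of pairing them.

In one pairing we draw `C1C[N+:5]([O-:8])=[CH:2]C1.C[C:4]([N+](=O)[O-])=[CH2:7]>>C[C@@:4]1([N+](=O)[O-])[C@H:2]2CCC[N:5]2[O:8][CH2:7]1`: C2-C4 forms, O8-C7 forms, and the substituted carbon ends up bonded to carbon. In the other we draw `C1C[N+:5]([O-:8])=[CH:2]C1.C[C:4]([N+](=O)[O-])=[CH2:7]>>C[C@:4]1([N+](=O)[O-])[O:8][N:5]2CCC[C@H:2]2[CH2:7]1`: C2-C7 forms, O8-C4 forms, and the substituted carbon ends up bonded to oxygen. Either way, C2-N5 drops to a single bond and C4-C7 drops to a single bond. Each pairing then comes in an endo and an exo form, named with the nitro group as the reference group. Within a pairing the bonds are the same and only the relative stereochemistry differs. That gives us four paths, in each of which the reacting atoms form a ring of five atoms at the transition state. The two carbon at carbon forms close to `C[C@]1([N+](=O)[O-])CON2CCC[C@@H]21` and `C[C@@]1([N+](=O)[O-])CON2CCC[C@@H]21`, and the two carbon at oxygen forms close to `C[C@@]1([N+](=O)[O-])C[C@@H]2CCCN2O1` and `C[C@]1([N+](=O)[O-])C[C@@H]2CCCN2O1`.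

What is open? How far has each new bond come at each transition state? How high is each barrier, and does the pairing or the form carry the gap? We need two conventions for this. For the bonds, bond orders are Wiberg bond orders in the IAO basis, at B3LYP-D3(BJ)/def2-SVP. For the energies, energies are given in electronic energy at ωB97M-V/def2-TZVP//B3LYP-D3(BJ)/def2-SVP in the gas phase and a barrier is counted from the separated molecules, unless something else is named.

We start with the pairing that joins C2 to C4, in its exo form. The optimised structure has 2.35 Å for C2-C4 and 1.79 Å for O8-C7 at the transition state of the exo substituted carbon at carbon path. Looking at the bond orders, C2-C4 stands at 29% of its change in bond order, and O8-C7 stands at 55% of its change in bond order. The calculation comes to a 5.5 kcal/mol barrier in electronic energy above the separated molecules at ωB97M-V/def2-TZVP//B3LYP-D3(BJ)/def2-SVP in the gas phase on the exo substituted carbon at carbon path.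

Now we turn to the pairing that joins C2 to C7, in its endo form. Here we find 2.03 Å for C2-C7 and 2.18 Å for O8-C4 at the transition state of the endo substituted carbon at oxygen path. In bond order, C2-C7 stands at 49% of its change in bond order, and O8-C4 stands at 28% of its change in bond order. This one has a 6.4 kcal/mol barrier in electronic energy above the separated molecules at ωB97M-V/def2-TZVP//B3LYP-D3(BJ)/def2-SVP in the gas phase on the endo substituted carbon at oxygen path.

Back to C2 and C4, this time in the endo form. The geometry has 2.38 Å for C2-C4 and 1.76 Å for O8-C7 at the transition state of the endo substituted carbon at carbon path. Again in bond order, C2-C4 stands at 26% of its change in bond order, and O8-C7 stands at 58% of its change in bond order. Computed, this path shows a 1.6 kcal/mol barrier in electronic energy above the separated molecules at ωB97M-V/def2-TZVP//B3LYP-D3(BJ)/def2-SVP in the gas phase on the endo substituted carbon at carbon path.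

That leaves C2 and C7 in the exo form. We read off 2.04 Å for C2-C7 and 2.18 Å for O8-C4 at the transition state of the exo substituted carbon at oxygen path. On the bond orders, C2-C7 stands at 47% of its change in bond order, and O8-C4 stands at 26% of its change in bond order. For this last one the calculation has a 7.4 kcal/mol barrier in electronic energy above the separated molecules at ωB97M-V/def2-TZVP//B3LYP-D3(BJ)/def2-SVP in the gas phase on the exo substituted carbon at oxygen path.

Now we can put the four side by side. The lowest barrier in electronic energy above the separated molecules at ωB97M-V/def2-TZVP//B3LYP-D3(BJ)/def2-SVP in the gas phase in the series is 1.6 kcal/mol, on the endo substituted carbon at carbon path. The endo substituted carbon at carbon path is favoured over the exo substituted carbon at carbon path, of the paths computed. Within that pairing, going from the exo substituted carbon at carbon path to the endo substituted carbon at carbon path lowers the barrier in electronic energy above the separated molecules at ωB97M-V/def2-TZVP//B3LYP-D3(BJ)/def2-SVP in the gas phase by 3.9 kcal/mol, from 5.5 kcal/mol to 1.6 kcal/mol. Across the pairings, the barrier in electronic energy above the separated molecules at ωB97M-V/def2-TZVP//B3LYP-D3(BJ)/def2-SVP in the gas phase on the exo substituted carbon at oxygen path, 7.4 kcal/mol, is higher than that on the endo substituted carbon at carbon path, 1.6 kcal/mol. We also hold the two remaining paths against each other: the barrier in electronic energy above the separated molecules at ωB97M-V/def2-TZVP//B3LYP-D3(BJ)/def2-SVP in the gas phase on the exo substituted carbon at carbon path, 5.5 kcal/mol, and that on the endo substituted carbon at oxygen path, 6.4 kcal/mol, are about the same. All four together span a range of 5.8 kcal/mol between the lowest and the highest value of the barrier in electronic energy above the separated molecules at ωB97M-V/def2-TZVP//B3LYP-D3(BJ)/def2-SVP in the gas phase in the series.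

Where do the transition states differ? We take one question at a time. Which new bond has come further? In the carbon at carbon pairing, at the transition state of the exo substituted carbon at carbon path, C2-C4 is less advanced than O8-C7, and at the transition state of the endo substituted carbon at carbon path, C2-C4 is less advanced than O8-C7. In the carbon at oxygen pairing, at the transition state of the endo substituted carbon at oxygen path, C2-C7 is further along than O8-C4, and at the transition state of the exo substituted carbon at oxygen path, C2-C7 is further along than O8-C4.

Where along its path does each transition state stand? For the pairing of C2 with C4, the transition state of the exo substituted carbon at carbon path is central, and the transition state of the endo substituted carbon at carbon path is central. For the pairing of C2 with C7, the transition state of the endo substituted carbon at oxygen path is early, and the transition state of the exo substituted carbon at oxygen path is early.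

That leaves the two ends of each reaction, the separate molecules on one side and the closed rings on the other. Setting them against each other, we have, in rising order of the reaction energy in electronic energy between the separate, relaxed molecules of the two sides at ωB97M-V/def2-TZVP//B3LYP-D3(BJ)/def2-SVP in the gas phase: the exo substituted carbon at oxygen path, -38.0 kcal/mol, and the endo substituted carbon at oxygen path, -37.7 kcal/mol, about the same; the endo substituted carbon at carbon path, -31.3 kcal/mol, and the exo substituted carbon at carbon path, -31.0 kcal/mol, about the same.

Does the reaction energy go along with the barrier here?

Among the four paths, in every pair that differs in both, the lower barrier in electronic energy above the separated molecules at ωB97M-V/def2-TZVP//B3LYP-D3(BJ)/def2-SVP in the gas phase goes with the higher reaction energy between the separate, relaxed molecules of the two sides; in one further pair the barrier differs though the reaction energy does not.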